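Trust nothing that the drawing cannot show. In the alkyne `COC(=O)CC[C:3]#[CH:8]`, the terminal carbon C8 carries a hydrogen of its own, and the triple bond joins it to C3. On C3 sits a chain of two methylene groups, and the ester group stands at the far end of that chain. The partner `C[BH:7]C` has two methyl groups on boron, B7, and one hydrogen, H7. Drawn in full, the step is `COC(=O)CC[C:3]#[CH:8].C[BH:7]C>>COC(=O)CC[C:3](=[CH2:8])[B:7](C)C`. Two bonds form, C3-B7 and C8-H7, and one breaks, B7-H7.

The step drawn here, read from left to right, is a hydroboration of an alkyne by a free monomeric borane, boron and hydrogen adding to one side over four centres.

The forecaster reasoned that the empty orbital on boron would engage the pi system first. It expected C3-B7 to change before C8-H7, and it pictured the hydride delivery completing afterward. Since the step should be strongly exothermic, the forecaster expected an early transition state. The forecaster thought that a terminal alkyne should react readily, and it expected a low barrier above the complex. The path was expected to run as one continuous stage through a single transition state.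

Before any number is trusted, note that energies are given in electronic energy at B3LYP-D3(BJ)/def2-SVP in the gas phase, unless something else is named, and a barrier is counted from the complex of the two partners. Note also that the charges are IAO charges and the bond orders are of Wiberg's kind, in the IAO basis.

What separates B7 from C3, and H7 from C8, at the foot of the stretch? At 1% of the stretch of the path in which the bonds change the electronic energy at B3LYP-D3(BJ)/def2-SVP in the gas phase is 2.3 kcal/mol above the complex of the two partners, with C3-B7 at 2.35 Å (bond order 0.17), C8-H7 at 2.38 Å (0.01), B7-H7 at 1.22 Å (0.94).

Where is the top of the climb? The transition state lies at 44% of the stretch of the path in which the bonds change. The bonds to inspect there are C3-B7, C8-H7 and B7-H7: at 44% of the stretch of the path in which the bonds change the electronic energy at B3LYP-D3(BJ)/def2-SVP in the gas phase is 6.0 kcal/mol above the complex of the two partners, with C3-B7 at 1.77 Å (bond order 0.54), C8-H7 at 1.81 Å (0.14), B7-H7 at 1.25 Å (0.75).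

How high is that top, asked of two levels of theory? One answer is a barrier of 6.6 kcal/mol in electronic energy above the complex of the two partners at ωB97M-V/def2-TZVP//B3LYP-D3(BJ)/def2-SVP in the gas phase. The other is a barrier of 6.0 kcal/mol in electronic energy above the complex of the two partners at B3LYP-D3(BJ)/def2-SVP in the gas phase. The blind forecast of 10.0 kcal/mol for the barrier in electronic energy above the complex of the two partners at B3LYP-D3(BJ)/def2-SVP in the gas phase came out 4.0 kcal/mol too high.

Do C3-B7 and C8-H7 change in step, or one after the other? The blind forecast that C3-B7 would change before C8-H7 along the path holds: along the path C3-B7 changes before C8-H7. What mark does each of these two bonds pass, and where? C3-B7 reaches half of its change at 44% of the stretch of the path in which the bonds change, and C8-H7 reaches half of its change at 60% of that stretch. And B7-H7, the bond that breaks? B7-H7 reaches half of its change at 58% of that stretch.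

How far have the bond changes come at the saddle point? The blind forecast that the transition state would be early holds: judged by how far the bond changes have come at the transition state, 29% on average (under 40% early, over 60% late), the transition state is early; the per cent of the stretch says where it lies on the way, which is another measure. As for the shape of the whole path, the blind forecast that the path would run in one stage holds: the path has a single stage.

The point at 44% of the stretch of the path in which the bonds change is not the path's end: its energy stands 52.0 kcal/mol above the minimum at the product end of the path. The calculation finds a reaction energy in electronic energy between the minima at the two ends of the path at B3LYP-D3(BJ)/def2-SVP in the gas phase that comes to -46.0 kcal/mol.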